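Which bonds are made and broken, and what does each molecule become, in `CC(=O)OC[CH2:5][c:6]1[n:7][o:1][c:8](=O)[o:9]1>>CC(=O)OC[CH2:5][N:7]=[C:6]=[O:9].O=[C:8]=[O:1]`? As drawn, from left to right, this step is a loss of carbon dioxide from a dioxazolone to an isocyanate (the Lossen type).

C5-N7 is the one new bond; C5-C6, N7-O1 and C8-O9 break. The reactant, `CC(=O)OC[CH2:5][c:6]1[n:7][o:1][c:8](=O)[o:9]1`, is built on a dioxazolone, a five-membered ring of two oxygens, one nitrogen and two carbons, and its side chain is a two-carbon link to the alkoxy oxygen of an acetate ester. In the ring, N7 stands between C6 and O1, O1 is bonded to C8, and O9 links C8 back to C6. C8 also bears an exocyclic carbonyl oxygen. C6 has C5 as its one neighbour outside the ring. C5 is a methylene carbon, and its other carbon neighbour is a second methylene, which carries the ester oxygen. C5 passes from C6 to N7. One product, `CC(=O)OC[CH2:5][N:7]=[C:6]=[O:9]`, is the isocyanate, in which N7 is bonded to C5 and doubly bonded to C6. C6-O9 rises to a double bond. The other product, `O=[C:8]=[O:1]`, is carbon dioxide, made up of C8, O1 and the exocyclic oxygen of the ring. O1-C8 rises to a double bond.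

The comparison is of electronic energies in the gas phase; reaction energies are differences between the separate, relaxed molecules of the two sides; the geometries come from B3LYP-D3(BJ)/def2-SVP and stay the same at both levels. From B3LYP-D3(BJ)/def2-SVP to B3LYP-D3(BJ)/def2-TZVP this step's reaction energy goes from -40.1 kcal/mol to -43.9 kcal/mol; that is a shift of -3.8 kcal/mol. Within the class, over 256 counted steps, the same change of level shifts the reaction energy by -3.9 kcal/mol in the median, by -4.5 kcal/mol to -3.5 kcal/mol in eight of ten; this step, one of those counted, lies inside that span. For a further step of this class, the reaction energy at B3LYP-D3(BJ)/def2-TZVP is estimated as the one at B3LYP-D3(BJ)/def2-SVP less 3.9 kcal/mol, usually to within 0.6 kcal/mol, that span's farthest reach from its median; the margin tells how well the one level can stand in for the other in this class, not how accurate either is. On this step: -40.1 kcal/mol less 3.9 kcal/mol gives -44.0 kcal/mol; the value computed at B3LYP-D3(BJ)/def2-TZVP is -43.9 kcal/mol; 0.1 kcal/mol apart, inside the margin.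

How often such an estimate holds was counted on some computed cases of the class; for further cases it may hold less often.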